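Take a look at `C[C:5](=[O:8])[O:1][CH2:9][CH2:7]OC=O` with me. What do you see around the reacting atoms? There is a two-carbon chain, C9 and C7, and each of its carbons bears an oxygen. C9 carries O1, the ester oxygen of an acetate group. C7 carries the ester oxygen of a formate group, and it also carries H7, one of its two hydrogens. Now go along the acetate group from O1. O1 is joined by a single bond to C5, the carbonyl carbon, and C5 is joined by a double bond to O8. A methyl group sits on C5 as well.

What can this one molecule do with no partner at all? Here is the reaction: `C[C:5](=[O:8])[O:1][CH2:9][CH2:7]OC=O>>C[C:5]([OH:8])=[O:1].O=CO[CH:7]=[CH2:9]`. Which bonds must change? Read across the arrow, starting with the hydrogen. H7 ends up on O8: the H7-O8 bond forms and H7-C7 breaks. C9-O1 breaks too. C7-C9 rises to a double bond. Inside the acetate group, O1-C5 rises to a double bond and C5-O8 drops to a single bond. That makes one bond formed, two broken and three changed in order, all in the same step.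

What comes out? The two products are acetic acid, `C[C:5](=[O:1])[OH:8]`, and vinyl formate, `[CH2:9]=[CH:7]OC=O`. The methyl group stays on C5, and the formate group stays on C7. How do these atoms connect? Walk round the labels: H7, O8, C5, O1, C9, C7, and back to H7. At the transition state the reacting atoms form a ring of six atoms.

So how high is the pass over this saddle point? Energies are electronic, at B3LYP-D3(BJ)/def2-SVP; the barrier is counted from the minimum at the reactant end of the path; each number in a solvent rests on single points at the gas-phase geometries and is set against the gas phase; 0.5 kcal/mol or less counts as about the same. The calculation gives this elimination a barrier of 49.9 kcal/mol in the gas phase. Keep your eye on H7, which passes from C7 to O8. In the conductor-like model acetonitrile raises the barrier by 0.4 kcal/mol and toluene raises it by 0.2 kcal/mol: both count as about the same as in the gas phase. In SMD acetonitrile raises the barrier by 0.5 kcal/mol and toluene raises it by 0.4 kcal/mol: both count as about the same as in the gas phase. Which of the two continuum models is used, the conductor-like one or SMD, moves the barrier by no more than 0.5 kcal/mol for either solvent. The charges are IAO charges. The named atoms are H7 on C7, the chain carbons C7 and C9, and O1, C5 and O8 of the acetate group, and the bonds that change at them are H7-O8, H7-C7, C9-O1, C7-C9, O1-C5 and C5-O8. The named atoms bear 0.39 e more charge, whatever its sign, at the transition state than at the reactant end of the path. In every 100 steps computed alike whose named atoms bear over 0.10 e more charge, signs aside, at the transition state, acetonitrile in the conductor-like model lowers the barrier in 71, raises it in 9 and leaves it about the same in 20: this step belongs to the 20 with about the same barrier; in SMD acetonitrile leaves this step's barrier about the same.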